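Which groups sit at the reacting atoms of `C/[N:9]=[C:3](\c1ccccc1)[O:7][c:4]1ccccc1>>C[N:9]([C:3](c1ccccc1)=[O:7])[c:4]1ccccc1`? On the left, N9 bears a methyl group and is joined by a double bond to C3. C3 also bears an unsubstituted phenyl ring and O7. O7 links C3 to C4, and C4 is one carbon of a second unsubstituted phenyl ring. The molecule is an imidate: one carbon, C3, carries both the nitrogen and the oxygen.

As drawn, from left to right, this step is a Chapman rearrangement.

How many molecules take part? One. Both sides of the arrow hold the same atoms, and the step has no second reactant and no added reagent.

Which bonds change, and between which atoms? C4-O7 breaks and C4-N9 forms, so the phenyl ring attached through C4 exchanges oxygen for nitrogen as its partner. O7-C3 rises to a double bond. C3-N9 drops to a single bond. C3 keeps its three neighbours, and the methyl group stays on N9. No hydrogen atom changes place, and neither structure as drawn carries a formal charge.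

What is new in the molecule on the right? It is an amide, with a carbonyl group at C3 and a new bond from nitrogen to a phenyl ring. N9 now bears three carbons: the methyl carbon, C3 and C4. O7 now bears C3 alone.

Barriers from the reactant at its lowest located minimum, in electronic energy, in the gas phase, on geometries optimised at B3LYP-D3(BJ)/def2-SVP. The barrier of this step: 39.3 kcal/mol at B3LYP-D3(BJ)/def2-SVP; 39.4 kcal/mol at B3LYP-D3(BJ)/def2-TZVP; the move, +0.1 kcal/mol. Among the 102 steps of its class computed alike the median move is -0.5 kcal/mol; between -1.8 kcal/mol and +0.1 kcal/mol lie eight of ten: this step lies at the upper edge of that span. Between B3LYP-D3(BJ)/def2-SVP and B3LYP-D3(BJ)/def2-TZVP the class's median move is small, -0.5 kcal/mol: on a next step of this class computed alike it is the allowance that counts: 1.3 kcal/mol around the barrier at B3LYP-D3(BJ)/def2-SVP with the median added, as in eight of ten or more of these steps. For this step too the sum came within the allowance: 38.8 kcal/mol, 0.6 kcal/mol from its barrier at B3LYP-D3(BJ)/def2-TZVP.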